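The groups around the reacting atoms can be read straight off the drawing: `CO[c:1]1o[cH:2][cH:5][cH:9]1.Clc1cccc(C[CH:8]=[O:3])c1>>CO[C@:1]12O[C@H:2]([CH:5]=[CH:9]1)[C@H:8](Cc1cccc(Cl)c1)[O:3]2`. The furan ring carries a methoxy group on C1, next to the ring oxygen. C2, on the other side of that oxygen, holds only a hydrogen, and C5 and C9 are the two ring carbons between them. The other partner is an aldehyde: C8 bears the carbonyl oxygen O3 and a methylene that leads to a chlorophenyl ring. Two new bonds form, C2-C8 and C1-O3. C8-O3 drops to a single bond, C2-C5 and C9-C1 drop to single bonds, and C5-C9 rises to a double bond.

As drawn, from left to right, this step is a hetero-Diels-Alder reaction of a diene with a heterodienophile.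

The forecaster reasoned that the methoxy group and the ring oxygen would push electron density toward C2. The forecaster thought this push should ease the climb, but it argued that an ordinary aldehyde with no catalyst would keep the barrier up. The forecaster reasoned that trading two pi bonds for two sigma bonds should pay, and it argued that the furan ring giving up its ring stabilisation should take some of that back. It expected a product below the separated molecules.

The level is ωB97M-V/def2-TZVP//B3LYP-D3(BJ)/def2-SVP in the gas phase, the energies are given in electronic energy and a barrier is counted from the separated molecules, unless something else is named. In the calculation, the step has a barrier that comes to 13.0 kcal/mol above the separated molecules, in electronic energy at ωB97M-V/def2-TZVP//B3LYP-D3(BJ)/def2-SVP in the gas phase. The blind forecast of 20.0 kcal/mol for the barrier in electronic energy above the separated molecules at ωB97M-V/def2-TZVP//B3LYP-D3(BJ)/def2-SVP in the gas phase came out 7.0 kcal/mol too high.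

That count starts from the two molecules apart. The two partners also form a complex at the reactant end of the path, and that minimum is a starting point of its own. The same saddle point also carries a barrier that comes to 18.1 kcal/mol above the complex of the two partners, in electronic energy at ωB97M-V/def2-TZVP//B3LYP-D3(BJ)/def2-SVP in the gas phase. On the gap between the two zeros, counted from the complex of the two partners the barrier in electronic energy at B3LYP-D3(BJ)/def2-SVP in the gas phase is 8.4 kcal/mol higher than counted from the separated molecules. One caution: in a basis of this size each partner borrows the other's basis functions once the two are close, which lowers the complex and the transition state by a few kcal/mol against the separated molecules (basis-set superposition).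

Now keep the structures and change only the method. One set of structures, the saddle point and the minima on both sides as optimised at B3LYP-D3(BJ)/def2-SVP, gives a barrier in electronic energy above the separated molecules in the gas phase of 9.3 kcal/mol at B3LYP-D3(BJ)/def2-SVP, 14.4 kcal/mol at B3LYP-D3(BJ)/def2-TZVP, 13.2 kcal/mol at M06-2X/6-311+G(d,p), 15.4 kcal/mol at M06-2X/def2-TZVP and 13.0 kcal/mol at ωB97M-V/def2-TZVP. One comparison stays within the same functional: from B3LYP-D3(BJ)/def2-SVP to B3LYP-D3(BJ)/def2-TZVP//B3LYP-D3(BJ)/def2-SVP the barrier, counted from the separated molecules, rises by 5.1 kcal/mol; both barriers are in electronic energy in the gas phase. Changing the functional as well, from B3LYP-D3(BJ)/def2-SVP to M06-2X/6-311+G(d,p)//B3LYP-D3(BJ)/def2-SVP the barrier, counted from the separated molecules, rises by 3.9 kcal/mol; both barriers are in electronic energy in the gas phase. For the other basis set with that functional, from B3LYP-D3(BJ)/def2-SVP to M06-2X/def2-TZVP//B3LYP-D3(BJ)/def2-SVP the barrier, counted from the separated molecules, rises by 6.1 kcal/mol; both barriers are in electronic energy in the gas phase.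

Last comes where the step leads. The step has a -1.0 kcal/mol reaction energy between the minima at the two ends of the path, in electronic energy at ωB97M-V/def2-TZVP//B3LYP-D3(BJ)/def2-SVP in the gas phase. The same path carries a 5.6 kcal/mol reaction energy between the minima at the two ends of the path, in electronic energy at B3LYP-D3(BJ)/def2-SVP in the gas phase. The two sides show a -6.0 kcal/mol reaction energy between the separate, relaxed molecules of the two sides, in electronic energy at ωB97M-V/def2-TZVP//B3LYP-D3(BJ)/def2-SVP in the gas phase. The blind forecast of -9.0 kcal/mol for the reaction energy in electronic energy between the separate, relaxed molecules of the two sides at ωB97M-V/def2-TZVP//B3LYP-D3(BJ)/def2-SVP in the gas phase came out 3.0 kcal/mol too low.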